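Here is the step I am looking at, `Cc1ccc(/[CH:3]=[S+:4]/[O-:1])cc1.FC(F)(F)[C:6]#[CH:9]>>Cc1ccc([C@@H:3]2[S:4][O:1][C:6](C(F)(F)F)=[CH:9]2)cc1`: which bonds change, and how high is its barrier?

The bonds change inside a ring of five reacting atoms at the saddle point: C3, S4, O1, C6 and C9. As drawn, from left to right, this step is a 1,3-dipolar cycloaddition of a sulfine (a thiocarbonyl oxide) to an alkyne.

Take the sulfine, `Cc1ccc(/[CH:3]=[S+:4]/[O-:1])cc1`, as drawn. C3 bears one hydrogen and a benzene ring, and that ring carries a methyl group at the position opposite C3. A double bond joins C3 to S4. S4 carries a positive formal charge and is joined by a single bond to O1, which carries a negative formal charge. These three atoms are the sulfine's share of the five.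

The alkyne, `[CH:9]#[C:6]C(F)(F)F`, supplies the other two, C6 and C9, joined by a triple bond. C9 is the terminal carbon and bears one hydrogen. C6 bears the trifluoromethyl group, with its three fluorines.

Two bonds form, one at each end of the sulfine's three-atom chain. C3-C9 is a new bond between the sulfine's carbon and the hydrogen-bearing end of the alkyne. O1-C6 is a new bond between the sulfine's oxygen and the alkyne carbon that bears the trifluoromethyl group. C3-S4 drops to a single bond. C9-C6 drops to a double bond. As drawn, the formal charges on S4 and O1 are gone, and every atom of both molecules stays in the one product.

That product, `Cc1ccc([C@H:3]2[CH:9]=[C:6](C(F)(F)F)[O:1][S:4]2)cc1`, is a ring closed by the two new bonds, with sulfur and oxygen as neighbours in it. C3 now bears four different groups: its hydrogen, the benzene ring, S4 and C9. C6 now bears O1 and the trifluoromethyl group on its double bond.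

Counted from the separated molecules; in this class two molecules meet at the saddle point; all at B3LYP-D3(BJ)/def2-SVP, geometries and harmonic frequencies too, as ideal gases at 298.15 K and 1 atm each. From electronic to Gibbs free energy a barrier adds three changes: zero-point energy, thermal enthalpy, and entropy times minus the temperature. 8.0 kcal/mol in electronic energy, 20.2 kcal/mol in free energy: a correction of +12.2 kcal/mol. Two molecules become one unit at the saddle point, so free motion turns into vibration: the entropy term alone comes to +11.8 kcal/mol. 615 reactions counted for the class: a median correction of +13.8 kcal/mol, four in five between +12.6 kcal/mol and +15.3 kcal/mol; here it lies under that range. What to try on a further reaction of the class: add 13.8 kcal/mol, allow a margin of 1.5 kcal/mol; at least four cases in five stayed inside that. 8.0 kcal/mol plus 13.8 kcal/mol makes 21.8 kcal/mol; computed: 20.2 kcal/mol; the gap, 1.6 kcal/mol, lies outside the margin.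

How often such an estimate holds was counted on some computed cases of the class; for further cases it may hold less often.

The def2-SVP basis is too small for the bonds of oxidised sulfur. B3LYP-D3(BJ)/def2-SVP puts this step's electronic barrier too low: on the same geometries ωB97M-V/def2-TZVP gives 16.8 kcal/mol.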